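Good, let's begin at the reactant end of the path, where every bond still stands as drawn. Here is the reaction in front of you: `C[C@@:9]1(c2cccc(Cl)c2)[CH:1]=[CH:6][O:2]1>>C/[C:9](c1cccc(Cl)c1)=[CH:1]/[CH:6]=[O:2]`. The step drawn here, read from left to right, is a four-electron ring opening of a 2H-oxete.

Look at the left-hand side. You have a four-membered ring of three carbons and one oxygen. C9 is the ring carbon that carries the methyl group and the meta-chlorophenyl group. With O2 and C1 as its two ring neighbours, C9 bears four different groups, and it is a stereocentre as drawn. O2 bridges C9 and C6. C6 and C1 share the ring's double bond, and each of them carries one hydrogen.

Now look at the right-hand side. What has gone? The ring has. O2-C9 breaks, and the four ring atoms now form an open chain. What else differs? Walk along that chain. C1-C9 rises to a double bond. O2-C6 rises to a double bond, and C6 is now an aldehyde carbon. C6-C1 drops to a single bond. C9 keeps its methyl group and its chlorophenyl group, and it is no longer a stereocentre. So four bonds are on your list, and neither substituent has a bond on it.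

That leaves you with three questions. Where on the path does the transition state lie? How high is it? And do the bonds change in one stage or in several?

You need two conventions for the answers. Barriers are counted from the minimum at the reactant end of the path; unless something else is named they are given in electronic energy, in the gas phase, at B3LYP-D3(BJ)/def2-SVP. Also, the bond orders are of Wiberg's kind, in the IAO basis and the charges are IAO charges.

Keep your eye on O2-C9, the bond that breaks. In the calculation, at 1% of the stretch of the path in which the bonds change the electronic energy at B3LYP-D3(BJ)/def2-SVP in the gas phase is 6.1 kcal/mol above the minimum at the reactant end of the path, with O2-C9 at 1.54 Å (bond order 0.84). Stay with the same bond as you move along the path. How far along is its change at the midpoint of that change? O2-C9 reaches half of its change at 61% of the stretch of the path in which the bonds change.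

So where is the saddle point? The transition state comes at 68% of that stretch, and judged by how far the bond changes have come, the transition state is central. How high is it? The climb to that saddle point comes out as a barrier of 21.9 kcal/mol in electronic energy above the minimum at the reactant end of the path at B3LYP-D3(BJ)/def2-SVP in the gas phase. Beside it stands a barrier of 26.5 kcal/mol in electronic energy above the minimum at the reactant end of the path at ωB97M-V/def2-TZVP//B3LYP-D3(BJ)/def2-SVP in the gas phase.

And the stages? Along the path the bonds change in one stage.

Now step beyond the saddle point and look at O2-C9 again. At 74% of the stretch of the path in which the bonds change the electronic energy at B3LYP-D3(BJ)/def2-SVP in the gas phase is 21.6 kcal/mol above the minimum at the reactant end of the path, with O2-C9 at 2.12 Å (bond order 0.34). At 74% of that stretch the path is not yet at its end: the energy there lies 47.6 kcal/mol above the minimum at the product end of the path. The whole step has a reaction energy of -26.0 kcal/mol in electronic energy between the minima at the two ends of the path at B3LYP-D3(BJ)/def2-SVP in the gas phase.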